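I start from the drawing: `CC(=O)O[C:4]1=[CH:8][C:3](=O)[C@@H:5]1F>>CC(=O)O/[C:4]([CH:8]=[C:3]=O)=[CH:5]/F`.

The forecaster thought the fluorine on C5 would be the decisive group. I check the drawing before I go on. The ring has four atoms: C3, C5, C4 and C8. C3 carries the carbonyl oxygen. C4 carries the ester group. C5 carries the fluorine and one hydrogen. On the right the ring is gone. C3-C5 breaks. C8-C4 drops to a single bond. C4-C5 rises to a double bond. C3-C8 rises to a double bond, and C3 keeps its oxygen. One bond breaks and no bond forms. That is my whole list of changes.

The step drawn here, read from left to right, is an electrocyclic ring opening of a cyclobutenone to a vinylketene.

I follow the forecaster now, one step at a time. The forecaster reasoned that the ester oxygen on C4 would change the barrier little. It reasoned that this oxygen would sit away from the breaking bond. The forecaster argued that a fluorine on the breaking end would prefer to rotate outward. It reasoned that its filled orbitals would then avoid an antibonding interaction with the breaking bond. The forecaster inferred from the drawn product that this fluorine had rotated inward. It judged that sense of rotation to be the disfavoured one. The forecaster expected a barrier above that of an unsubstituted cyclobutenone opening. The inward rotation should add a penalty on top. The forecaster guessed one definite height for the barrier. The forecaster pictured C3-C5 at the saddle point as stretched and still short of separation. It guessed a definite distance for that bond. The forecaster reasoned that the penalised rotation would move the crossing toward the product side. It expected a central transition state all the same.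

Now I open the calculation. What follows is electronic energy at ωB97M-V/def2-TZVP on geometries from B3LYP-D3(BJ)/def2-SVP in the gas phase wherever nothing else is named, with each barrier counted from the minimum at the reactant end of the path.

How high is the climb? The calculation gives a barrier in electronic energy above the minimum at the reactant end of the path at ωB97M-V/def2-TZVP//B3LYP-D3(BJ)/def2-SVP in the gas phase that comes to 35.9 kcal/mol. The blind forecast of 36.0 kcal/mol for the barrier in electronic energy above the minimum at the reactant end of the path at ωB97M-V/def2-TZVP//B3LYP-D3(BJ)/def2-SVP in the gas phase came out 0.1 kcal/mol too high, which counts as a hit.

What separates the two ends of the path? I write down a reaction energy of 3.8 kcal/mol in electronic energy between the minima at the two ends of the path at ωB97M-V/def2-TZVP//B3LYP-D3(BJ)/def2-SVP in the gas phase.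

How does the path run? Along the path the bonds change in one stage.

Now the breaking bond. The optimised structures have C3-C5 measuring 1.57 Å at the reactant end of the path and C3-C5 measuring 2.14 Å at the transition state. The forecast of 2.15 Å for C3-C5 came out 0.01 Å too long, which counts as a hit.

I need one convention for the next numbers. By bond order is meant the Wiberg bond order in the IAO basis, by charge the IAO charge, at B3LYP-D3(BJ)/def2-SVP.

I take the carbonyl carbon and note a charge of 0.35 e on C3 at the reactant end of the path and a charge of 0.40 e on C3 at the transition state. On the carbon with the fluorine I note a charge of 0.12 e on C5 at the reactant end of the path and a charge of 0.03 e on C5 at the transition state.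

I stay at the saddle point and go through the changing bonds. The breaking one shows a C3-C5 bond order of 0.38. The other three show a C3-C8 bond order of 1.34, a C4-C5 bond order of 1.28 and a C8-C4 bond order of 1.33. C3-C5 has made 60% of its change in bond order.

Where on the path does the saddle point stand? The blind forecast that the transition state would be central does not hold: the saddle point is late.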